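Faced with `O(C)c1c(cc(cc1)C(=O)/[CH:1]=[CH:9]/c1[nH]ccc1)OC.[CH:7]1[CH:5]=[CH:3]C[CH:2]=1.FC(c1cc(C(F)(F)F)cc(c1)NC(=S)Nc1cc(cc(C(F)(F)F)c1)C(F)(F)F)(F)F>>c1cc([nH]c1)[C@@H:9]1[C@H:2]2C[C@@H:3]([C@H:1]1C(c1ccc(c(OC)c1)OC)=O)[CH:5]=[CH:7]2.S=C(Nc1cc(C(F)(F)F)cc(c1)C(F)(F)F)Nc1cc(C(F)(F)F)cc(c1)C(F)(F)F`, the forecaster thought that the diaryl thiourea would stay unchanged and bind to the ketone oxygen of the substrate. In kind, the step is a Diels-Alder reaction of an unsaturated carbonyl compound with a thiourea beside it. In the substrate the alkene joins C1, which stands next to the ketone, to C9, which carries the pyrrole ring. The cyclopentadiene has C2-C7 and C5-C3 as its double bonds, with C7-C5 between them. In the product C9-C2 and C1-C3 are new bonds, C1-C9, C2-C7 and C5-C3 have dropped to single bonds, and C7-C5 has risen to a double bond. The forecaster reasoned that binding at the oxygen would draw electron density from the enone and lower its acceptor orbital, with the largest effect at C9. The forecaster judged that the enone would be only weakly activated. It argued that the dimethoxyaryl group would donate into the carbonyl and weaken its pull. It reasoned that the pyrrole ring would push density into the alkene from C9 and would give up some conjugation on pyramidalization at that carbon. The forecaster concluded that these effects would raise the barrier and that the thiourea would give back part of the cost. For the forming bonds, the forecaster expected the polarized alkene to favour the bond from the electrophilic carbon C9, which would make C9-C2 the shorter one. C1-C3 should be the longer one because negative charge should accumulate near C1 and make that carbon the less electrophilic end. The forecaster thought that the bound carbonyl would widen the difference and that the pyrrole ring would temper it slightly.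

The calculation comes next. The neural network potential OrbMol v2 supplied both geometries and energies. The potential aims to copy ωB97M-V with def2-TZVPD. Geometries and energies both include a correction from a small network trained on related steps at the potential's target DFT level. The scale is gas-phase electronic energy, from the starting minimum; at the start of the path the molecules form one complex. This step carries a 21.9 kcal/mol barrier. The blind guess of 18.0 kcal/mol for the barrier lies 3.9 kcal/mol under the calculated value. The same step has an energy of reaction of -17.5 kcal/mol between the two end minima, with the products still together as one complex. The product shows C9-C2 at 1.57 Å at the product end of the path and C1-C3 measuring 1.57 Å at the path's product end. Wiberg bond orders were computed with GFN2-xTB. The alkene of the substrate shows a bond order of 1.36 for C1-C9 in the transition state, next to a bond order of 1.42 for C2-C7. The cyclopentadiene carries a bond order of 1.40 for C7-C5 and a bond order of 1.49 for C5-C3. The new bond at C9 has a bond order of 0.37 for C9-C2 and C9-C2 measuring 2.08 Å at the saddle. The guess of 2.08 Å for C9-C2 is exactly the calculated value. The new bond at C1 has a bond order of 0.25 for C1-C3 and C1-C3 measuring 2.32 Å at the transition state. The forecast of 2.50 Å for C1-C3 is 0.18 Å longer than the calculated value. The start is one located arrangement of the partners, in one conformer, which need not be the lowest. The drawing leaves out a hydrogen bond from a hydrogen on nitrogen of the diaryl thiourea to a carbonyl oxygen of the substrate, present at the start and at the saddle point. The carbonyl group on the alkene lies away from the diene (exo), and the other approach is not told here.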